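`C[C-:2]=[N+:5]=[N:3]N.[NH3:8]`

The forecaster thought at once of a single event in which ammonia adds one of its bonds to hydrogen across the three-atom chain C2, N5, N3 of the nitrile imine. As drawn, `C[C-:2]=[N+:5]=[N:3]N.[NH3:8]>>C/[CH:2]=[N:5]/[N:3](N)[NH2:8]` shows what has to happen. C2 carries the formal negative charge and a methyl group, N5 carries the formal positive charge, and N3 bears an amino group. In the product the former H8 sits on C2 and N8 sits on N3, which then has three nitrogen neighbours. Partner A is `C[C-:2]=[N+:5]=[N:3]N`, which bears C2, N3 and N5, and partner B is `[NH3:8]`, which bears N8 and H8.

The forecaster reasoned that C2 should take up the proton, since the negative charge of the chain is written there. It reasoned that N3 should be the end that receives the lone pair of N8. The forecaster pictured one transition state in which N8 would push toward N3 while H8 would swing over to C2.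

On the height of the barrier the forecaster argued from several costs. The amino group on N3 was thought to feed electron density into the chain, so N3 should be a reluctant target for the lone pair. The methyl group was expected to leave C2 somewhat weaker as a base than a bare carbanion, which probably mistakes the cause: methyl is a weak donor, and the weakening comes from the neighbouring, formally positive N5. Ammonia was expected to give up its proton unwillingly, so that stretching N8-H8 should be expensive. The forecaster judged the arrangement awkward, since the proton would have to reach a carbon two atoms away from the nitrogen under attack. The forecaster also thought that a new single link between two nitrogens with lone pairs would pay back only weakly. From all this a demanding climb out of the complex of the two molecules was expected.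

On the geometry the forecaster expected the nitrogen-nitrogen contact to be advanced yet still stretched beyond a normal single bond. The breaking bond to hydrogen should be visibly lengthened, with the proton expected roughly midway between N8 and C2. The forecaster concluded that making and breaking should both stand about midway, so that the saddle point should lie centrally between the two ends of the path.

The calculated geometry comes next, starting with the bond that breaks. The path starts with N8-H8 measuring 1.02 Å at the reactant end of the path, and the optimised saddle point has N8-H8 measuring 1.33 Å at the transition state. The forecast of 1.30 Å for N8-H8 came out 0.03 Å too short, which counts as a hit. The proton's new partner is found with C2-H8 measuring 1.34 Å, against C2-H8 measuring 1.10 Å at the product end of the path. The heavy-atom contact appears as N3-N8 measuring 2.32 Å at the transition state, and the path ends with N3-N8 measuring 1.41 Å at the product end of the path. For this distance, the blind forecast of 1.70 Å for N3-N8 at the transition state came out 0.62 Å too short.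

The energies need a convention: energies are given in electronic energy at ωB97M-V/def2-TZVP//B3LYP-D3(BJ)/def2-SVP in the gas phase, unless something else is named, and a barrier is counted from the complex of the two partners. What each molecule pays to reach the saddle-point shape is a separate question, and the 24.1 kcal/mol of electronic energy to distort partner A, the 34.4 kcal/mol of electronic energy to distort partner B and the electronic interaction energy of -35.5 kcal/mol between them add up to the barrier of 23.0 kcal/mol in electronic energy above the separated molecules at B3LYP-D3(BJ)/def2-SVP in the gas phase. The reaction as a whole has a reaction energy of -22.9 kcal/mol in electronic energy between the minima at the two ends of the path at ωB97M-V/def2-TZVP//B3LYP-D3(BJ)/def2-SVP in the gas phase. The climb itself comes out of the calculation as a 35.5 kcal/mol barrier in electronic energy above the complex of the two partners at ωB97M-V/def2-TZVP//B3LYP-D3(BJ)/def2-SVP in the gas phase. On that height, the blind forecast of 36.0 kcal/mol for the barrier in electronic energy above the complex of the two partners at ωB97M-V/def2-TZVP//B3LYP-D3(BJ)/def2-SVP in the gas phase came out 0.5 kcal/mol too high, which counts as a hit.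

What remains is how far each bond has changed at the saddle point. In what follows, by bond order is meant the Wiberg bond order in the IAO basis, by charge the IAO charge, at B3LYP-D3(BJ)/def2-SVP. For the proton transfer, C2-H8 has covered 54% of the way to its product bond order at the transition state, and N8-H8 has covered 54% of the way to its product bond order. For the nitrogen-nitrogen link, N3-N8 has covered 35% of the way to its product bond order. Over the whole set, on average the three forming and breaking bonds stand at 48% of their change in bond order. As to where the saddle point lies, the blind forecast that the transition state would be central holds: this is a central transition state.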